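Start with the reaction as drawn, and with what sits on the atoms that react: `[CH:7]#[N+:1][CH2-:2].CC(C)OC[C:9]#[CH:5]>>CC(C)OC[C:9]1=[CH:5][CH2:2][N:1]=[CH:7]1`. What does the left-hand partner, `[CH:7]#[N+:1][CH2-:2]`, carry? Hydrogens and nothing else: C7 bears one hydrogen, C2 bears two, and N1 between them bears no group at all. You can also read the formal charges off the drawing: plus on N1, minus on C2. C7 is tied to N1 by a triple bond, and C2 is tied to N1 by a single bond, so the two ends of this partner differ. And the other partner, `[CH:5]#[C:9]COC(C)C`? C5 is the end of the alkyne and bears one hydrogen. C9 carries the one substituent in the whole step. Count outward from C9 and you meet a methylene carbon, then an oxygen, then the carbon of the isopropyl group with its two methyl groups. The ether oxygen is therefore next to the reacting carbon's methylene neighbour, and it sits on neither reacting atom itself.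

As drawn, from left to right, this step is a 1,3-dipolar cycloaddition of a nitrile ylide to an alkyne.

Which bonds change, then? Two bonds form. C7-C9 is a new bond that joins the ylide's one-hydrogen end to the alkyne carbon with the substituent. C2-C5 is a new bond that joins the ylide's methylene end to the alkyne carbon with the hydrogen. No bond breaks. Walk around the result: C9, C5, C2, N1, C7, and back to C9. The product, `CC(C)OC[C:9]1=[CH:5][CH2:2][N:1]=[CH:7]1`, holds a five-membered ring with the ether side chain on it. What has become of the multiple bonds? C9-C5, a triple bond in the alkyne, is a double bond in the ring. The carbon-nitrogen triple bond of the ylide is a carbon-nitrogen double bond in the ring. The formal charges of the ylide are gone from the drawing of the product. C2 is now a ring methylene with its two hydrogens, C5 and C7 each keep their one hydrogen, and C9 keeps its side chain. So how high is the climb for this step, and where on its path does the saddle point lie?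

At B3LYP-D3(BJ)/def2-SVP in the gas phase: electronic energies, counted from the complex of the two partners; a bond's progress is the share made of its change in Wiberg bond order between the path's two ends. The step has a barrier of 8.2 kcal/mol and a reaction energy of -89.9 kcal/mol. At the saddle point C7-C9 measures 2.46 Å (bond order 0.20) and C2-C5 measures 2.43 Å (bond order 0.22). At the saddle point the two forming bonds have come 20% of their way on the mean; its class, 207 steps computed alike, has a median of 19%, with eight of ten from 16% to 20%: this step lies at the upper edge of that span, within a point of its end. Up to a reaction energy of -86.8 kcal/mol, their median, these steps make up the more downhill half, with saddle points at a median of 18%; the other half at 19%: within a point of each other: in this class the two halves do not part; this step is of the more downhill half. Three classes, computed alike and ordered by their median reaction energies, each with that median and, behind it, the median of how far the bonds have come at its saddle points: this step's own class, 207 steps: -86.8 kcal/mol, 19%; 176 steps of the kind a six-electron ring closure of a dienylketene to a cyclohexa-2,4-dienone: -29.4 kcal/mol, 26%; 35 steps of the kind a 1,3-dipolar cycloaddition of a nitrone to a carbonyl group: -6.6 kcal/mol, 47%. On a next step of this step's class allow for 3 points to either side of the class's median: eight of ten or more of its steps lie within that.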